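What has to happen to the bonds in `CC(C)O[C:3](/[CH:1]=[CH:8]\[CH:2]=[CH2:6])=[C:4]=O>>CC(C)O[C:3]1=[CH:1][CH:8]=[CH:2][CH2:6][C:4]1=O`, and how high is the barrier on the way?

One bond has to be made, C4-C6: it joins the ketene carbon C4, the one that carries the oxygen, to C6, the methylene end of the chain. No bond has to be broken outright, and every other change is a change of bond order along the carbon chain. Let us read the reactant from one end. C3 carries the isopropoxy group, is double-bonded to C4 and single-bonded to C1, and C4 is double-bonded to its oxygen; that is the ketene unit. From C1 the chain continues with a double bond to C8, a single bond to C2 and a double bond to C6. The double bond between C1 and C8 is drawn cis, with C3 and C2 on the same side of it.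

Now the product. C4-C6 forms and closes a six-membered ring of C3, C1, C8, C2, C6 and C4. C4-C3 drops to a single bond, and C3-C1 rises to a double bond. C1-C8 drops to a single bond, C8-C2 rises to a double bond, and C2-C6 drops to a single bond. The carbon-oxygen double bond at C4 stays, now as a ring ketone. No hydrogen moves: C1, C8 and C2 keep one each and C6 keeps two, so the product is an isomer of the reactant. The count balances at every ring carbon: each has one bond that rises in order and a neighbouring bond that drops, with the new bond taking the rising part at C4 and at C6.

So how high is the saddle point on this path, and how far does that height differ from one setting to another?

No structure was relaxed in a solvent: each number there rests on single points at the gas-phase geometries and is set against the gas phase; energies are electronic, at B3LYP-D3(BJ)/def2-SVP, the barrier counted from the minimum at the reactant end of the path; 0.5 kcal/mol or less counts as about the same.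

For this ring closure the calculation gives a barrier of 2.4 kcal/mol in the gas phase.

With the conductor-like model, acetonitrile lowers the barrier by 0.6 kcal/mol; toluene lowers it by 0.3 kcal/mol: the second counts as about the same as in the gas phase.

With SMD, acetonitrile lowers the barrier by 0.8 kcal/mol; toluene lowers it by 0.5 kcal/mol: the second counts as about the same as in the gas phase.

For each solvent the two continuum models, the conductor-like one and SMD, give barriers within 0.5 kcal/mol of each other.

The isopropoxy group stays on C3 from reactant to product.

The charges are IAO charges.

The labelled atoms are the carbons C1, C8, C2, C6, C4 and C3 as drawn, the carbons of the chain and of the ketene unit, and the bonds that change at them are C4-C6, C3-C1, C8-C2, C4-C3, C1-C8 and C2-C6.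

Signs aside, the labelled atoms bear about as much charge at the transition state as at the reactant end of the path.

In every 100 steps computed alike whose labelled atoms bear about as much charge, signs aside, at the transition state, acetonitrile in the conductor-like model lowers the barrier in 48, raises it in 17 and leaves it about the same in 35: this step belongs to the 48 with the lower barrier; in SMD acetonitrile lowers this step's barrier.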